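Notes to self, structures first: `C(N(C)C)Cn1c[cH:8][cH:3][c:1]1/C=N/NC(c1sc2nc(cc(c2c1N)C)C)=O.[CH3:4]>>c12sc(C(N/N=C/[C:1]3[C@H:3]([CH3:4])[CH:8]=CN3CCN(C)C)=O)c(c1c(cc(C)n2)C)N`.

At first sight, the forecaster pictured C3 changing from planar to tetrahedral as the methyl radical attacked it. It reasoned that the ring would lose its aromatic stabilisation in this attack. The forecaster expected the unpaired electron to end up mainly on C1. It argued that losing the stabilisation of a pyrrole would cost less than losing that of a benzene ring, so the barrier should lie below that for methyl addition to a simple arene.

The radical at C1 was thought to be unusually well stabilised. The forecaster argued that the ring nitrogen next to C1 would donate its lone pair into that centre. It reasoned that conjugation with the exocyclic carbon-nitrogen double bond would spread spin onto the hydrazone nitrogen. The forecaster expected a clearly exothermic addition, and it expected part of that driving force to appear at the transition state.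

The small methyl radical should meet hardly any hindrance from the neighbouring side chains at C3. The forecaster expected the N-alkyl chain to have hardly any effect on the approach. It judged the ring a reasonable partner for the nearly neutral methyl radical. The forecaster concluded that a real barrier should remain because the radical would have to disturb an aromatic pi system. For an exothermic step, the forecaster pictured an early transition state with the forming C3-C4 bond long.

In kind, the step is an attack of a small carbon radical on a ring carbon of a five-membered aromatic ring.

Now the energies. Behind energies and coordinates stands OrbMol v2, a neural network potential. From here on, the zero is the separated molecules, with gas-phase electronic energy. The step as a whole comes with a reaction energy that comes to -24.3 kcal/mol between the isolated, relaxed molecules of both sides. Between the two sides stands a barrier that comes to 7.4 kcal/mol. The blind guess of 6.5 kcal/mol for the barrier turned out 0.9 kcal/mol too low. The path started from one initial conformer.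

On to the geometry. Two ring atoms flank C3: C1 carries the side chain and C8 carries a hydrogen. In the product, C3 bears the new methyl group and a hydrogen. The reactant has C1-C3 of length 1.38 Å at the start of the path and a C3-C8 distance of 1.41 Å at the reactant end. The product has C1-C3 measuring 1.51 Å at the end of the path, a C3-C8 distance of 1.51 Å at the product end and a C3-C4 distance of 1.53 Å at the end of the path. The transition state shows C1-C3 measuring 1.41 Å at the saddle and a C3-C8 distance of 1.43 Å at the saddle point. The new bond there comes in with a C3-C4 length of 2.23 Å at the saddle point. The guess of 2.31 Å for C3-C4 came out 0.08 Å too long. The potential aims to copy ωB97M-V in def2-TZVPD. A fit to DFT on related steps raised the energy of the separated reactants by four tenths of a kcal/mol.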